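On the alkyne, the two reacting carbons carry different groups: in `FC(F)(F)c1ccc([C:9]#[CH:7])cc1`, C9 bears a benzene ring with a trifluoromethyl group at the position opposite, and C7 is the terminal carbon, with its hydrogen. The partner, `Cl[B:5](Cl)[Cl:8]`, is boron trichloride, with B5 bonded to three chlorines, of which Cl8 is the one labelled. The whole step is drawn as `FC(F)(F)c1ccc([C:9]#[CH:7])cc1.Cl[B:5](Cl)[Cl:8]>>FC(F)(F)c1ccc(/[C:9](=[CH:7]/[B:5](Cl)Cl)[Cl:8])cc1`. As drawn, from left to right, this step is a haloboration of an alkyne, boron and the halogen adding to one side over four centres. The single molecule on the product side, `FC(F)(F)c1ccc(/[C:9](=[CH:7]/[B:5](Cl)Cl)[Cl:8])cc1`, is an alkenyl dichloroborane and holds every atom of both reactants. The four centres are C7, C9, B5 and Cl8. Two bonds are new on the product side: C7-B5, a carbon-boron bond at the terminal carbon, and C9-Cl8, a carbon-chlorine bond at the carbon bearing the ring. One bond is gone: B5-Cl8. C7-C9, a triple bond in the alkyne, is drawn as a double bond in the product. B5 has three bonds on each side of the arrow, to three chlorines in the reactant and to two chlorines and C7 in the product. Across the drawn double bond, B5 and Cl8 stand on the same side, while B5 and the ring stand on opposite sides. Neither side of the step carries a formal charge. In this class two molecules become one; the level is B3LYP-D3(BJ)/def2-SVP in the gas phase, for geometries and harmonic frequencies too; both reaction energies are taken between the separate, relaxed molecules of the two sides, the reactant side's energy being taken off the product side's. The electronic reaction energy of this step, -21.4 kcal/mol, becomes -18.8 kcal/mol with zero-point energy: the correction amounts to +2.6 kcal/mol. Zero-point energy is what vibrations hold even at absolute zero; where two molecules join, part of their translation and rotation turns into new vibrations, which add to the product side's zero-point energy. Taking every class together, over 22,029 computed steps in which two molecules become one, none larger than 28 non-hydrogen atoms, +4.5 kcal/mol is the median correction, and from +3.4 kcal/mol to +5.6 kcal/mol lie four in five; without a class to go by, the estimate is the electronic reaction energy plus 4.5 kcal/mol, give or take 1.1 kcal/mol. That margin comes from the classes counted, most of them cycloadditions, and holds less often outside them. In this class by itself 62 steps are counted: a median correction of +2.7 kcal/mol, with four in five from +2.4 kcal/mol to +3.1 kcal/mol; this step lies inside that range. The class's rule gives a further step's reaction energy with zero-point energy as its electronic reaction energy plus 2.7 kcal/mol, give or take 0.4 kcal/mol, that range's farthest reach from its median; a margin here is on the correction alone, not on the reaction energy's own accuracy. Worked on this step, the rule by the count of molecules gives -16.9 kcal/mol; computed: -18.8 kcal/mol; 1.9 kcal/mol apart, outside the count's margin of 1.1 kcal/mol. Worked with the class's median, -21.4 kcal/mol plus 2.7 kcal/mol comes to -18.7 kcal/mol, 0.1 kcal/mol from the computed -18.8 kcal/mol, inside the class's margin of 0.4 kcal/mol; here the class's rule comes nearer.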